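Start with the azide on the board, `COC(=O)[N:5]=[N+:1]=[N-:7]`: the ester group sits on N5, at one end of the three-nitrogen chain. Now take its first partner, `CCO[CH:8]=[C:3](C)C`. C3 carries two methyl groups, and C8 carries an ethoxy group. The second partner is `C[C:3](C)=[CH:8]C(=O)C(F)(F)F`. Again C3 carries two methyl groups, and this time C8 carries a trifluoroacetyl group.

What has changed between the two? One group, and you find it directly on a reacting atom. Here is the reaction as drawn for the ethoxy member: `COC(=O)[N:5]=[N+:1]=[N-:7].CCO[CH:8]=[C:3](C)C>>CCO[C@@H:8]1[N:5](C(=O)OC)[N:1]=[N:7][C:3]1(C)C`. Two bonds form, N5-C8 and N7-C3, and the product holds a five-membered ring. The double bond C8-C3 drops to a single bond, and so does N5-N1. C8, the atom that carries the changed group, is one of the atoms that gains a bond.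

What might you expect from the drawing alone? The forecaster reasoned that the ester group would pull density from the azide. It reasoned that such an electron-poor azide should pair best with an electron-rich alkene. The forecaster thought that the oxygen lone pair would raise the occupied orbital of the ethoxy alkene. It expected weak overlap in the trifluoroacetyl member, with an electron-poor alkene set against an electron-poor azide. The forecaster concluded that the ethoxy member would have the lower barrier by a clear gap.

Energies now: what follows is electronic energy at ωB97M-V/def2-TZVP on geometries from B3LYP-D3(BJ)/def2-SVP in the gas phase, with each barrier counted from the separated molecules, wherever nothing else is named. On the direction of the effect, the blind forecast that the ethoxy member would have the lower barrier holds: the barrier in electronic energy above the separated molecules at ωB97M-V/def2-TZVP//B3LYP-D3(BJ)/def2-SVP in the gas phase for the trifluoroacetyl member, 23.5 kcal/mol, is higher than that for the ethoxy member, 15.6 kcal/mol. The blind forecast of 5.0 kcal/mol for the gap by which the ethoxy member would lie below the other, both barriers taken in electronic energy above the separated molecules at ωB97M-V/def2-TZVP//B3LYP-D3(BJ)/def2-SVP in the gas phase, came out 2.9 kcal/mol too small. Going from the trifluoroacetyl group to the ethoxy group on C8, the calculation has it that the barrier in electronic energy above the separated molecules at ωB97M-V/def2-TZVP//B3LYP-D3(BJ)/def2-SVP in the gas phase of the ethoxy member lies 7.9 kcal/mol below that of the trifluoroacetyl member. Set beside that, the barrier in electronic energy above the separated molecules at B3LYP-D3(BJ)/def2-SVP in the gas phase for the trifluoroacetyl member, 15.2 kcal/mol, is higher than that for the ethoxy member, 7.6 kcal/mol.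

Where does each step end? The reaction energy in electronic energy between the separate, relaxed molecules of the two sides at ωB97M-V/def2-TZVP//B3LYP-D3(BJ)/def2-SVP in the gas phase for the ethoxy member, -35.5 kcal/mol, is lower than that for the trifluoroacetyl member, -27.1 kcal/mol.

What do the two transition states look like? In each, the reacting atoms form a ring of five atoms: N5, N1, N7, C3 and C8. The one of the trifluoroacetyl member is s-cis, with the oxygen of the non-reacting carbonyl group on the same side of its bond to C8 as the double bond C8-C3.

The changed group stands on C8. The bond to ask about next is N5-C8. For how far a bond has come, you need one convention: bond orders are Wiberg bond orders in the IAO basis, at B3LYP-D3(BJ)/def2-SVP. In the optimised structures, N5-C8 at the transition state of the ethoxy member, 2.37 Å, is longer than that bond at the transition state of the trifluoroacetyl member, 2.13 Å. The share of its change in bond order that N5-C8 has made at the transition state of the ethoxy member, 21%, is smaller than that at the transition state of the trifluoroacetyl member, 34%.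

And the bond at the other end of the ring, N7-C3? The two members are about the same in the N7-C3 distance and the share of its change in bond order that N7-C3 has made, all at the transition state.

Now read each member on its own. N7-C3 at the transition state of the ethoxy member, 2.05 Å, is shorter than N5-C8, 2.37 Å, and at the transition state of the ethoxy member, N5-C8 is less advanced than N7-C3. For the other member, N7-C3 at the transition state of the trifluoroacetyl member, 2.02 Å, is shorter than N5-C8, 2.13 Å. The transition state is early in both members.

Does the barrier go along with the N5-C8 distance at the transition state here?

In this pair the lower barrier in electronic energy above the separated molecules at ωB97M-V/def2-TZVP//B3LYP-D3(BJ)/def2-SVP in the gas phase goes with the longer N5-C8 distance at the transition state.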